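`[CH:8]#[N+:7][S-:2].CC(=O)c1ccc([C:1]#[CH:5])cc1>>CC(=O)c1ccc(-[c:1]2[s:2][n:7][cH:8][cH:5]2)cc1`

`C[C:8]#[N+:7][S-:2].CC(=O)c1ccc([C:1]#[CH:5])cc1>>CC(=O)c1ccc(-[c:1]2[s:2][n:7][c:8](C)[cH:5]2)cc1`

As drawn, from left to right, either reaction is a 1,3-dipolar cycloaddition of a nitrile sulfide to an alkyne.

Same in both: the alkyne partner. It's a benzene ring with an acetyl group on one carbon and the ethynyl group on the opposite carbon. C1 is the internal alkyne carbon, bonded to the ring; C5 is the terminal one and carries a hydrogen. The other partner is a three-atom chain, C8, N7, S2, drawn with a triple bond between C8 and N7, a positive charge on N7 and a negative charge on S2.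

Two bonds form, the same two in the hydrogen member and the methyl member: C8-C5 and S2-C1. No bond breaks as drawn. C8-N7 and C5-C1, each drawn triple on the left, are ring bonds on the right. Sulfur and nitrogen stay bonded to each other.

The product ring has five atoms: one sulfur, one nitrogen and three carbons, an isothiazole. Going round it: S2, N7, C8, C5, C1, and back to S2. The acetyl-bearing benzene ring hangs on C1, next to S2, and C5 keeps its hydrogen.

The one change is the group on C8: hydrogen in the hydrogen member, methyl in the methyl member. That group sits directly on a reacting atom: C8 is one end of the new C8-C5 bond. The hydrogen member gives `CC(=O)c1ccc(-c2ccns2)cc1`, the methyl member `CC(=O)c1ccc(-c2cc(C)ns2)cc1`.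

The kind of energy and the level stay the same throughout: electronic energy, at B3LYP-D3(BJ)/def2-SVP; two barriers that lie 1.0 kcal/mol or less apart count as too close to call; the energies in both media rest on the geometries optimised in the gas phase; for either member a barrier is the height above the separated molecules.

In the gas phase one finds a barrier of 5.3 kcal/mol for the hydrogen member and of 5.8 kcal/mol for the methyl member: 0.5 kcal/mol apart, and so too close to call.

In a conductor-like polarizable continuum model of acetonitrile, the hydrogen member has a barrier of 7.3 kcal/mol and the methyl member one of 8.6 kcal/mol; the gap is 1.3 kcal/mol, and the lower barrier is the hydrogen member's.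

Going from the gas phase to the conductor-like model of acetonitrile, the barrier of the hydrogen member moves by +2.0 kcal/mol, that of the methyl member by +2.8 kcal/mol; the gap, the methyl member's barrier less the hydrogen member's, goes from +0.5 kcal/mol to +1.3 kcal/mol: a move of 0.8 kcal/mol.

For the 312 pairs counted in this class, which 247 reactions make up, 2.4 kcal/mol is the median size of a barrier's move and 0.2 kcal/mol that of a gap's; eight of ten gaps move by 0.6 kcal/mol or less; of the 99 pairs whose gap is called in the gas phase, the order is kept in the conductor-like model of acetonitrile by 75, turned round by none and too close to call for 24; the count holds this pair too.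

Where a further pair of the class comes in, the gap in the conductor-like model of acetonitrile is usually found within 0.6 kcal/mol of the gap in the gas phase; a single barrier is another matter: its median move, 2.4 kcal/mol, is at least twice the gap's, 0.2 kcal/mol; these numbers leave aside how near the continuum model comes to the truth.

With 0.8 kcal/mol, the move of this pair's gap lies beyond the 0.6 kcal/mol that eight of ten keep; the order of the two is too close to call in the gas phase and called in the conductor-like model of acetonitrile, with the hydrogen member the lower.

How often such an estimate holds was counted on some computed cases of the class; for further cases it may hold less often.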